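Structures first: `COC[N:5]=[N+:9]=[N-:3].CCC(=O)[C:4](C)=[CH2:8]>>CCC(=O)[C@:4]1(C)[N:5](COC)[N:9]=[N:3][CH2:8]1`. C4 carries a methyl group and the ketone carbonyl with its ethyl group, while C8 is a bare methylene end. On the other molecule, N5 carries the methoxymethyl group, N9 sits in the middle of the chain, and N3 is the open terminal nitrogen.

The step drawn here, read from left to right, is a 1,3-dipolar cycloaddition of an azide to an alkene.

For the names: partner A is `COC[N:5]=[N+:9]=[N-:3]`, which bears N3, N5 and N9, and partner B is `[CH2:8]=[C:4](C)C(=O)CC`, which bears C4 and C8. Two bonds form, N5-C4 and N3-C8. C4-C8 drops to a single bond, and N5-N9 drops to a single bond. The product is a five-membered ring.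

The forecaster reasoned that the ketone should leave C8 electron-poor, and mistook N3 for the nucleophilic end, which in an azide is the substituted nitrogen, here N5. It reasoned from that premise that the union of N3 and C8 should run ahead. The forecaster argued that N5-C4 should lag, since C4 would become a quaternary centre and N5 bears the methoxymethyl group. The forecaster expected N3-C8 to be the shorter distance at the saddle point and N5-C4 the longer one. The forecaster concluded that N3-C8 would be further along in bond order than N5-C4. The forecaster reasoned that a simple alkyl ketone should activate the alkene only weakly, and that the substitution at C4 should add to the barrier.

Now the transition state, where the reacting atoms form a ring of five atoms. The optimised structure has 2.17 Å for N5-C4 and 2.06 Å for N3-C8 at the transition state.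

The forecast of 2.12 Å for N3-C8 is 0.06 Å longer than the calculated value and counts as a hit.

The forecast of 2.42 Å for N5-C4 is 0.25 Å longer than the calculated value.

At the other end of the path, the new bonds settle at N5-C4 measuring 1.49 Å at the product end of the path and N3-C8 measuring 1.48 Å.

How far has each bond come? Bond orders are Wiberg bond orders in the IAO basis and charges are IAO charges, at B3LYP-D3(BJ)/def2-SVP. For the two new bonds, the saddle point has a bond order of 0.28 for N5-C4 at the transition state and a bond order of 0.42 for N3-C8. N5-C4 stands at 31% of its change in bond order, and N3-C8 stands at 43% of its change in bond order. Within the azide chain and the alkene, the same structure has a bond order of 1.43 for N5-N9, a bond order of 1.46 for C4-C8 and a bond order of 2.05 for N9-N3.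

The blind forecast that N3-C8 would be further along than N5-C4 at the transition state has the numbers leaning in its favour: they put N3-C8 ahead, though not by enough on every measure for a firm call.

Placing the saddle point along the path: on average the two forming bonds stand at 37% of their change in bond order at the transition state, and the saddle point is early. The path has a single stage.

How high is it? The setting, unless another is named: electronic energy, ωB97M-V/def2-TZVP//B3LYP-D3(BJ)/def2-SVP, the gas phase, with a barrier measured from the separated molecules. The calculation gives a 17.4 kcal/mol barrier above the separated molecules, in electronic energy at ωB97M-V/def2-TZVP//B3LYP-D3(BJ)/def2-SVP in the gas phase.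

The blind forecast of 18.0 kcal/mol for the barrier in electronic energy above the separated molecules at ωB97M-V/def2-TZVP//B3LYP-D3(BJ)/def2-SVP in the gas phase lies 0.6 kcal/mol over the calculated value and counts as a hit.

What does bending each molecule into shape cost? The 24.0 kcal/mol of electronic energy to distort partner A, the 7.4 kcal/mol of electronic energy to distort partner B and the electronic interaction energy of -20.7 kcal/mol between them add up to the barrier of 10.7 kcal/mol in electronic energy above the separated molecules at B3LYP-D3(BJ)/def2-SVP in the gas phase.

Where does the step end? The ring lies at a -29.5 kcal/mol reaction energy between the separate, relaxed molecules of the two sides, in electronic energy at ωB97M-V/def2-TZVP//B3LYP-D3(BJ)/def2-SVP in the gas phase.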